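The bonds that have to be made, and the double bonds that have to give way, carry their atom labels in the reaction `C/[N:9]=[CH:1]\C.C/[N:4]=[CH:6]/N>>C[N:9]1[C@@H:1](C)[N:4](C)[C@H:6]1N`. What is called its class here: steps of two public data sets, computed anew, whose bonds form, break and change in order between the same elements and in the same pattern as this one's. C6-N9 and N4-C1 are the two bonds that form. C6-N4 and C1-N9 are the double bonds of the two starting molecules, and each drops to a single bond. One molecule, `C/[N:9]=[CH:1]\C`, is an imine: C1 bears a methyl group and a hydrogen, and N9 bears a methyl group. As drawn, these two methyl groups stand on the same side of the C1-N9 double bond. The other molecule, `C/[N:4]=[CH:6]/N`, is a formamidine: C6 bears an amino group and a hydrogen, and N4 bears a methyl group. As drawn, that methyl group and the amino group stand on opposite sides of the C6-N4 double bond. The bond from C6 to the amino nitrogen is drawn single on both sides of the reaction. The pairing is crosswise: the carbon of each molecule is joined to the nitrogen of the other, C6 to N9 and C1 to N4. Every hydrogen stays on its atom. At the saddle point the reacting atoms form a ring of four atoms. The product, `C[N:9]1[C@@H:1](C)[N:4](C)[C@H:6]1N`, is new in its saturated ring of four atoms, in which carbon and nitrogen alternate: N9 and N4 each now bear two ring carbons and a methyl group, and C1 and C6 each bear two ring nitrogens, a hydrogen and their methyl or amino group, with C1 and C6 as stereocentres as drawn. Gas phase, electronic energies, barriers from the separated molecules; the geometries come from B3LYP-D3(BJ)/def2-SVP. This step's barrier is 53.7 kcal/mol at B3LYP/def2-SVP and 46.8 kcal/mol at B3LYP-D3(BJ)/def2-SVP: it moves by -6.9 kcal/mol. In its class, 31 steps computed alike, the same change comes to -6.5 kcal/mol in the median and to between -6.9 kcal/mol and -5.5 kcal/mol in eight of ten: this step lies at the lower edge of that span. Add the class's median to a barrier at B3LYP/def2-SVP: in eight of ten or more of these steps the sum lay within 1.0 kcal/mol of the barrier at B3LYP-D3(BJ)/def2-SVP; on a next step of the class allow for as much. On this step itself 53.7 kcal/mol with the median added gives 47.2 kcal/mol, 0.4 kcal/mol from the 46.8 kcal/mol at B3LYP-D3(BJ)/def2-SVP: within that allowance; without the median added the miss is 6.9 kcal/mol; this step is one of the 31 steps counted.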